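`C/[CH:5]=[NH+:7]\[C-:6](C)O.C[CH3:8]`

C6-H8, C5-C8 and C8-H8 are the bonds to keep an eye on in `C/[CH:5]=[NH+:7]\[C-:6](C)O.C[CH3:8]>>C[CH:5]([NH:7][CH:6](C)O)[CH2:8]C`. The steps of one class all share one pattern of changing bonds between the same elements; in this step a carbon-carbon bond forms, a carbon-hydrogen bond forms, a carbon-hydrogen bond breaks and a carbon-nitrogen double bond becomes a single bond; the members are steps that start from two molecules, taken from a public data set and computed anew. The class takes in which changing bonds share an atom and leaves out all else in a structure; in size the members go up to 9 non-hydrogen atoms.

C6-H8 and C5-C8 have to be made, C8-H8 has to be broken, and C5-N7 drops to a single bond, all in the same step. The charged reactant is a chain of three atoms, C5, N7 and C6. C5 carries a methyl group and one hydrogen, and it is double-bonded to N7. N7 carries one hydrogen and a formal positive charge, and it is single-bonded to C6. C6 carries a formal negative charge, a methyl group and a hydroxyl group, and it has no hydrogen as drawn. The two formal charges sit on neighbouring atoms, and the molecule as a whole is neutral. The other reactant is ethane. C8 is one of its two carbons, and it carries a methyl group, two further hydrogens and H8. At the saddle point the reacting atoms C5, N7, C6, H8 and C8 form a ring of five atoms. The product is a neutral amine: C5 now bears an ethyl group through the new bond to C8, C6 bears the former H8 next to its methyl and hydroxyl groups, and N7 bears its hydrogen and no formal charge.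

Measured from the separated molecules, the two barriers share one level, B3LYP-D3(BJ)/def2-SVP, which also gave geometries and harmonic frequencies; each gas counts as ideal, 1 atm, 298.15 K; in this class two molecules meet at the saddle point. A free energy of activation holds more than the electronic barrier: the changes in zero-point energy and thermal enthalpy, and the entropy change times minus the temperature. In free energy the barrier of this step reads 39.6 kcal/mol, in electronic energy 29.7 kcal/mol: they differ by the correction, +9.9 kcal/mol. +11.8 kcal/mol is the entropy term by itself: where two molecules moved and turned freely, one unit does so at the saddle point, and the rest has become vibration. The class is counted over 47 steps: their median correction is +9.7 kcal/mol, and four in five of them fall between +8.0 kcal/mol and +11.7 kcal/mol; the step told here lies inside that range. An estimate for a further step of the class: its electronic barrier and 9.7 kcal/mol on top, give or take 2.0 kcal/mol; at least four counted steps in five bear that out. The rule's answer for this step is 39.4 kcal/mol, the calculated barrier 39.6 kcal/mol; they part by 0.2 kcal/mol: inside the margin.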